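`CC(=O)N(C)[C:3]1=[CH:5][CH:6]=[CH:7][C@@:8]1(C)[CH:2]=O`

On paper this is a five-membered carbon ring with one quaternary centre. C8 carries a methyl group and the formyl group, whose carbon is C2. On one side of C8 stands C3, which bears the amide nitrogen, and that nitrogen in turn carries a methyl and an acetyl group. On the other side stands C7, a ring carbon with one hydrogen. C3 is double-bonded to C5, and C6 is double-bonded to C7.

`CC(=O)N(C)[C:3]1=[CH:5][CH:6]=[CH:7][C@@:8]1(C)[CH:2]=O>>CC(=O)N(C)[C:3]1=[C:8](C)[C@H:7]([CH:2]=O)[CH:6]=[CH:5]1`

As drawn, from left to right, this step is a [1,5]-sigmatropic shift of an acyl group around a cyclopentadiene ring.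

Reading the two sides, C2-C7 forms and C2-C8 breaks in the same step. C8-C3 rises to a double bond and C6-C5 rises to a double bond, while C7-C6 drops to a single bond and C5-C3 drops to a single bond. The methyl stays on C8 and the nitrogen stays on C3.

The forecaster reasoned that a formyl group should migrate easily because its trigonal carbon is electrophilic toward the diene. The amide nitrogen on C3 was thought to push electron density into the diene and ease the shift further. The forecaster concluded that the barrier should sit below that of an alkyl shift and somewhat below that of a hydrogen shift.

For the two ends of the step, the forecaster reasoned that a methyl on an alkene carbon would give a more substituted and more stable double bond. It reasoned that losing the quaternary centre at C8 would also help the product. The forecaster assumed that the amide conjugation would stay roughly unchanged. The forecaster concluded that the product should lie below the reactant.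

What follows is electronic energy at ωB97M-V/def2-TZVP on geometries from B3LYP-D3(BJ)/def2-SVP in the gas phase wherever nothing else is named, with each barrier counted from the reactant at its lowest located minimum.

Now the climb itself. The shift has a barrier in electronic energy above the reactant at its lowest located minimum at ωB97M-V/def2-TZVP//B3LYP-D3(BJ)/def2-SVP in the gas phase that comes to 14.8 kcal/mol. The blind forecast of 21.0 kcal/mol for the barrier in electronic energy above the reactant at its lowest located minimum at ωB97M-V/def2-TZVP//B3LYP-D3(BJ)/def2-SVP in the gas phase lies 6.2 kcal/mol over the calculated value.

A synthetic chemist wants to know what that figure becomes once the molecule's motion is counted. Zero-point energy is the vibrational energy a molecule keeps even at absolute zero. With that term in, the shift has a barrier in electronic energy with zero-point energy above the reactant at its lowest located minimum at ωB97M-V/def2-TZVP//B3LYP-D3(BJ)/def2-SVP in the gas phase that comes to 13.3 kcal/mol. Enthalpy brings a barrier in enthalpy above the reactant at its lowest located minimum at ωB97M-V/def2-TZVP//B3LYP-D3(BJ)/def2-SVP in the gas phase that comes to 13.3 kcal/mol. Free energy brings a barrier in free energy (harmonic, 1 atm) above the reactant at its lowest located minimum at ωB97M-V/def2-TZVP//B3LYP-D3(BJ)/def2-SVP in the gas phase that comes to 12.6 kcal/mol. The other standard state brings a barrier in free energy (harmonic, 1 M) above the reactant at its lowest located minimum at ωB97M-V/def2-TZVP//B3LYP-D3(BJ)/def2-SVP in the gas phase that comes to 12.6 kcal/mol. With the low modes handled apart, the shift has a barrier in free energy (low modes after Grimme, 1 atm) above the reactant at its lowest located minimum at ωB97M-V/def2-TZVP//B3LYP-D3(BJ)/def2-SVP in the gas phase that comes to 13.0 kcal/mol. The other standard state then brings a barrier in free energy (low modes after Grimme, 1 M) above the reactant at its lowest located minimum at ωB97M-V/def2-TZVP//B3LYP-D3(BJ)/def2-SVP in the gas phase that comes to 13.0 kcal/mol.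

The next question is what other functionals make of the same structures. On the geometries optimised at B3LYP-D3(BJ)/def2-SVP, the saddle point's and those of the minima on both sides, the barrier in electronic energy above the reactant at its lowest located minimum in the gas phase comes to 14.5 kcal/mol at B3LYP-D3(BJ)/def2-SVP, 13.9 kcal/mol at M06-2X/def2-TZVP, 10.8 kcal/mol at PBE0-D3(BJ)/def2-TZVP, 13.4 kcal/mol at ωB97X-D/def2-TZVP and 14.8 kcal/mol at ωB97M-V/def2-TZVP. Taking them one at a time, set against B3LYP-D3(BJ)/def2-SVP, M06-2X/def2-TZVP//B3LYP-D3(BJ)/def2-SVP moves the barrier, counted from the reactant at its lowest located minimum, by 0.6 kcal/mol, which counts as about the same, both in electronic energy in the gas phase. Next, set against B3LYP-D3(BJ)/def2-SVP, PBE0-D3(BJ)/def2-TZVP//B3LYP-D3(BJ)/def2-SVP lowers the barrier, counted from the reactant at its lowest located minimum, by 3.7 kcal/mol, both in electronic energy in the gas phase. Then, set against B3LYP-D3(BJ)/def2-SVP, ωB97X-D/def2-TZVP//B3LYP-D3(BJ)/def2-SVP lowers the barrier, counted from the reactant at its lowest located minimum, by 1.1 kcal/mol, both in electronic energy in the gas phase.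

That leaves where the step leads. The path shows a -1.5 kcal/mol reaction energy in electronic energy between the minima at the two ends of the path at B3LYP-D3(BJ)/def2-SVP in the gas phase. The path ends with a -1.9 kcal/mol reaction energy in electronic energy between the minima at the two ends of the path at ωB97M-V/def2-TZVP//B3LYP-D3(BJ)/def2-SVP in the gas phase. The two sides show a -1.3 kcal/mol reaction energy in electronic energy between the separate, relaxed molecules of the two sides at ωB97M-V/def2-TZVP//B3LYP-D3(BJ)/def2-SVP in the gas phase. The blind forecast of -5.0 kcal/mol for the reaction energy in electronic energy between the separate, relaxed molecules of the two sides at ωB97M-V/def2-TZVP//B3LYP-D3(BJ)/def2-SVP in the gas phase lies 3.7 kcal/mol under the calculated value.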